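In `CS[C:1](=[S:6])[O:7][CH2:2][CH2:9]OC(C)=O>>CS[C:1]([SH:6])=[O:7].CC(=O)O[CH:9]=[CH2:2]`, which of the bonds H9-S6, H9-C9 and C2-O7 are made, which are broken, and what barrier does the calculation give for the step? The step drawn here, read from left to right, is a Chugaev elimination.

The reactant `CS[C:1](=[S:6])[O:7][CH2:2][CH2:9]OC(C)=O` is a xanthate ester. C1 carries a methylthio group, a double bond to S6 and a single bond to O7. O7 is joined to the methylene carbon C2, and C2 to C9, a second methylene carbon that bears an acetoxy group and two hydrogens, one of them H9. H9 passes from C9 to S6: H9-S6 forms and H9-C9 breaks. C2-O7 breaks as well, and the molecule parts in two. At the saddle point the reacting atoms form a ring of six atoms. One product is vinyl acetate, `[CH2:2]=[CH:9]OC(C)=O`, in which C9-C2 rises to a double bond. The other is `CS[C:1](=[O:7])[SH:6]`, in which O7-C1 rises to a double bond, C1-S6 drops to a single bond, and S6 now bears the former H9.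

Electronic energies in the gas phase, barriers from the reactant at its lowest located minimum; both levels on geometries from B3LYP-D3(BJ)/def2-SVP. At B3LYP/def2-SVP this step's barrier is 45.0 kcal/mol, at B3LYP-D3(BJ)/def2-SVP 42.7 kcal/mol: a move by -2.3 kcal/mol. Of its class 105 steps are computed alike: for them that move has a median of -0.4 kcal/mol, and eight of ten lie between -1.7 kcal/mol and +0.7 kcal/mol: this step lies under the lower end of that span. In the median the class hardly moves, by -0.4 kcal/mol: what matters is the allowance; for a next step of this class computed alike, add the class's median to its barrier at B3LYP/def2-SVP and allow 1.3 kcal/mol either way for the barrier at B3LYP-D3(BJ)/def2-SVP: it held in eight of ten or more of these steps. If nothing is added, this step's barrier at B3LYP/def2-SVP is 2.3 kcal/mol off the one at B3LYP-D3(BJ)/def2-SVP; with the median added the sum reads 44.6 kcal/mol and misses by 1.9 kcal/mol: outside the allowance. This step belongs to the 105 steps counted.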